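Groups at the reacting atoms, as drawn in `N#C[C:3]1=[C:9](C#N)[C@H:6]2[CH2:1][CH2:7][C@@H:11]1[CH:10]=[C:4]2c1ccoc1>>N#C[c:3]1[c:9](C#N)[cH:6][c:4](-c2ccoc2)[cH:10][cH:11]1.[CH2:1]=[CH2:7]`: a cyano group on C3, a second cyano group on C9, and a furan ring on C4, joined through a furan carbon that has no bond to the ring oxygen. C10 carries one hydrogen and no group. C6 and C11 are the bridgeheads, each with one hydrogen, and C1 and C7 are plain methylene carbons. The reactant `N#C[C:9]1=[C:3](C#N)[C@H:11]2[CH:10]=[C:4](c3ccoc3)[C@@H:6]1[CH2:1][CH2:7]2` has three two-carbon bridges between C6 and C11: C9-C3, drawn double, with both cyano groups on it; C4-C10, drawn double, with the furan ring at its C4 end; and C1-C7, drawn single, with hydrogens alone. Now the neighbours of the bridgeheads. C6 sits between C9 and C4, so a cyano-bearing carbon stands on one side of it and the furan-bearing carbon on the other. C11 sits between C3 and C10, with a cyano-bearing carbon on one side and a carbon bearing hydrogen on the other. The right-hand side is `N#Cc1ccc(-c2ccoc2)cc1C#N` plus `C=C`, an arene and ethene.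

The step drawn here, read from left to right, is a retro-Diels-Alder loss of an alkene from a bicyclooctadiene to an arene.

My account of the step: two bonds break, C6-C1 and C11-C7. No bond forms between atoms that were apart in the reactant; every other change is a change of order along a bond already there. C7-C1 rises to a double bond, and that pair of carbons leaves as ethene. The six carbons left behind run C3, C9, C6, C4, C10, C11 around the ring of the arene. In that ring C6-C9, C6-C4, C3-C11 and C11-C10, all four drawn single in the reactant, gain double-bond character. C9-C3 and C10-C4 start as the drawn double bonds and end as ring bonds of the arene. The two cyano groups end up on adjacent ring carbons, C3 and C9, and the furan ring on C4 ends up para to C3 and meta to C9. C6, C10 and C11 keep their hydrogens. None of the bonds inside the furan ring or the cyano groups changes. Next question: how far along its path does the saddle point of this step lie?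

Counted from the minimum at the reactant end of the path, the energies are electronic, at B3LYP-D3(BJ)/def2-SVP in the gas phase; how far a bond has come is measured by the share made of its change in Wiberg bond order from end to end of the path. This step's barrier is 31.2 kcal/mol and its reaction energy +0.6 kcal/mol. The saddle point in numbers: C6-C1 2.09 Å (bond order 0.47) and C11-C7 2.15 Å (bond order 0.44). There the two breaking bonds have come 53% of their way on the mean; in its class, 43 steps computed alike, the median is 50% and eight of ten lie between 49% and 50%: this step lies over the upper end of that span. Cut in two at their median reaction energy, -10.3 kcal/mol, these steps stand so: the more downhill half has its saddle points at a median of 49%, the other half at 50%: within a point of each other: in this class the two halves do not part; this step is of the less downhill half. Beside two other classes computed alike, from the most downhill on, each with its median reaction energy and the median of how far the bonds have come at its saddle points: 196 steps of the kind a retro-Diels-Alder loss of dinitrogen from the bicyclic adduct of an azine and an alkene: -35.2 kcal/mol, 39%; this step's own class, 43 steps: -10.3 kcal/mol, 50%; 284 steps of the kind a four-electron ring opening of a 1-azetine: -6.2 kcal/mol, 46%. Within one point of the median of this step's class: there lie eight of ten or more of its steps, and so much a next step of the class has to allow for.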